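In `C[C@H:9]1[NH:8][CH2:5][C@@H:6]1N>>C/[CH:9]=[CH:6]/N.[NH:8]=[CH2:5]` the bonds that have to be broken are C6-C5 and C9-N8; the double bonds that have to be made are C6-C9 and C5-N8.

What is called its class here: steps of two public data sets, computed anew, whose bonds form, break and change in order between the same elements and in the same pattern as this one's.

What is the starting molecule? `C[C@H:9]1[NH:8][CH2:5][C@@H:6]1N` is a saturated four-membered ring of three carbons and one nitrogen. Walking round it, one meets C9, N8, C5 and C6, and then C9 again.

What does each ring atom carry? C9 bears a methyl group and one hydrogen. N8 bears one hydrogen. C5 is a methylene carbon. C6 bears an amino group and one hydrogen. C9 and C6 are both stereocentres, each drawn with a defined configuration. No atom carries a formal charge.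

How do the four changing bonds lie in the ring? They are all four of its bonds. C6-C5 and C9-N8 stand opposite each other. C6-C9 and C5-N8 are the other opposite pair, and both are drawn as single bonds in the ring. The methyl carbon and the amino nitrogen carry no label, and none of their bonds is on the list of changes. No hydrogen passes from one atom to another.

What shape do the reacting atoms take at the saddle point? There, C5, C6, C9 and N8 form a ring of four atoms.

What comes out? One molecule gives two. `C/[CH:9]=[CH:6]/N` has the new double bond between C9 and C6, with the methyl group on C9, the amino group on C6, and the two groups drawn trans across it. `[NH:8]=[CH2:5]` has the new double bond between C5 and N8, with two hydrogens on C5 and one on N8.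

Both barriers are electronic energies in the gas phase, counted from the minimum at the reactant end of the path, on geometries from B3LYP-D3(BJ)/def2-SVP. -0.5 kcal/mol: by so much this step's barrier moves from B3LYP/def2-SVP, 82.3 kcal/mol, to B3LYP-D3(BJ)/def2-SVP, 81.8 kcal/mol. Among the 85 steps of its class computed alike the median move is -0.5 kcal/mol; between -0.8 kcal/mol and +0.1 kcal/mol lie eight of ten: this step lies inside that span. A small median move, -0.5 kcal/mol: what counts on a next step of this class computed alike is the allowance, 0.6 kcal/mol around the barrier at B3LYP/def2-SVP with the median added: it held in eight of ten or more of these steps. On this step itself 82.3 kcal/mol with the median added gives 81.8 kcal/mol, 0.0 kcal/mol from the 81.8 kcal/mol at B3LYP-D3(BJ)/def2-SVP: within that allowance; without the median added the miss is 0.5 kcal/mol; this step is one of the 85 steps counted.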